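`C=C/[CH:8]=[N+:9](/C)[O-:4].C/[CH:6]=[CH:3]/C(F)(F)F>>C=C[C@H:8]1[N:9](C)[O:4][C@@H:3](C(F)(F)F)[C@@H:6]1C`

`C=C/[CH:8]=[N+:9](/C)[O-:4].C/[CH:6]=[CH:3]/C>>C=C[C@@H:8]1[N:9](C)[O:4][C@H:3](C)[C@H:6]1C`

Read from left to right, both reactions drawn here are of one class: each is a 1,3-dipolar cycloaddition of a nitrone to an alkene.

The trifluoromethyl member and the methyl member start from one and the same nitrone. In it, C8 carries a vinyl group and is double-bonded to N9, and N9 carries a methyl group and O4, with a formal plus charge on N9 and a formal minus charge on O4. The partner in each case is an alkene with the double bond C6-C3 and a methyl group on C6. In both reactions two bonds form: C8-C6 and O4-C3. C8-N9 drops to a single bond. C6-C3 drops to a single bond. The one group that is changed stands on C3: a trifluoromethyl group in the trifluoromethyl member, a methyl group in the methyl member. It sits directly on a reacting atom, the carbon that takes the new bond to O4. Each product is an isoxazolidine, a saturated ring of five atoms running O4, N9, C8, C6, C3. On that ring, N9 keeps its methyl group, C8 its vinyl group and C6 its methyl group, and C3 holds the changed group.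

Electronic energy and the gas phase apply to every barrier here; either member's barrier starts from the separated molecules; the geometries come from B3LYP-D3(BJ)/def2-SVP for both levels; no lower barrier is named where the two lie within 1.0 kcal/mol.

At B3LYP-D3(BJ)/def2-SVP, the trifluoromethyl member has a barrier of 12.1 kcal/mol and the methyl member one of 13.2 kcal/mol; between the two lies a gap of 1.1 kcal/mol, the trifluoromethyl member being the lower.

At B3LYP-D3(BJ)/def2-TZVP the calculation gives 18.8 kcal/mol for the trifluoromethyl member and 18.5 kcal/mol for the methyl member: the two lie 0.3 kcal/mol apart, too close to call.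

With the change of level the trifluoromethyl member's barrier moves by +6.7 kcal/mol and the methyl member's by +5.3 kcal/mol; the gap, the methyl member's barrier less the trifluoromethyl member's, goes from +1.1 kcal/mol to -0.3 kcal/mol: a move of 1.4 kcal/mol.

Across 348 counted pairs of 443 reactions in this class, a barrier's move has a median size of 5.6 kcal/mol, a gap's move one of 0.5 kcal/mol, and eight of ten gaps move by no more than 1.0 kcal/mol; of the 252 pairs whose gap is called at B3LYP-D3(BJ)/def2-SVP, the order at B3LYP-D3(BJ)/def2-TZVP is the same in 223, the reverse in 2 and too close to call in 27; the class's count takes in this pair too.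

With a further pair of the class in view, the gap at B3LYP-D3(BJ)/def2-TZVP is usually found within 1.0 kcal/mol of the gap at B3LYP-D3(BJ)/def2-SVP; a single barrier is another matter: its median move, 5.6 kcal/mol, is at least twice the gap's, 0.5 kcal/mol; what is counted is what the change of level does to a pair's gap, not the error of either level.

The gap of this pair moves by 1.4 kcal/mol, which lies beyond the 1.0 kcal/mol that covers eight cases of ten; the order of the two is called at B3LYP-D3(BJ)/def2-SVP and too close to call at B3LYP-D3(BJ)/def2-TZVP.

How often such an estimate holds was counted on some computed cases of the class; for further cases it may hold less often.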